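For the step `Fc1ccc([N:1]=[N+:4]=[N-:6])cc1.CO/[CH:8]=[CH:7]/C>>CO[C@@H:8]1[N:1](c2ccc(F)cc2)[N:4]=[N:6][C@H:7]1C`, which bonds change, how far has each come at the transition state, and how high is the barrier?

Take the frontier orbitals of the two molecules: partner A is `[N-:6]=[N+:4]=[N:1]c1ccc(F)cc1`, which bears N1, N4 and N6, and partner B is `C/[CH:7]=[CH:8]/OC`, which bears C7 and C8. The calculation places the HOMO of partner A at -6.4 eV at B3LYP-D3(BJ)/def2-SVP and the LUMO of partner A at -1.2 eV at B3LYP-D3(BJ)/def2-SVP. Partner B has the HOMO of partner B at -6.0 eV at B3LYP-D3(BJ)/def2-SVP and the LUMO of partner B at 1.1 eV at B3LYP-D3(BJ)/def2-SVP. Which pairing of a filled with an empty orbital has the narrower gap? The gap from the HOMO of partner A to the LUMO of partner B at B3LYP-D3(BJ)/def2-SVP, 7.5 eV, is larger than the gap from the HOMO of partner B to the LUMO of partner A at B3LYP-D3(BJ)/def2-SVP, 4.8 eV.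

The step drawn here, read from left to right, is a 1,3-dipolar cycloaddition of an azide to an alkene. In the drawing, N1 bears the fluorophenyl ring, C8 the methoxy group and C7 the methyl group. Two bonds form, N1-C8 and N6-C7, and the new ring holds five atoms. N1-N4 drops to a single bond, and C8-C7 drops to a single bond. Do the two new bonds form in one go, and which of them has come further at the saddle point?

For what follows, the charges are IAO charges and the bond orders are of Wiberg's kind, in the IAO basis, at B3LYP-D3(BJ)/def2-SVP. The optimised transition state has N1-C8 at 2.29 Å and N6-C7 at 2.06 Å at the transition state. The ring has N1-C8 at 1.45 Å at the product end of the path and N6-C7 at 1.48 Å. The saddle point carries N1-C8 with a bond order of 0.23 at the transition state and N6-C7 with a bond order of 0.41. N1-C8 stands at 24% of its change in bond order, and N6-C7 stands at 42% of its change in bond order. Along the path N1-C8 lags behind N6-C7. The path has a single stage, and this is an early transition state. Bond formation runs with a synchronicity of 0.73 at the transition state.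

Which partner gives electrons on the way there? Partner B has given up 0.21 e of charge at the transition state, and partner A has taken up 0.21 e of charge at the transition state.

Now the energies: what follows is electronic energy at ωB97M-V/def2-TZVP on geometries from B3LYP-D3(BJ)/def2-SVP in the gas phase, with each barrier counted from the separated molecules, wherever nothing else is named. What does it cost to bend each partner into shape? The electronic distortion energy of partner B at B3LYP-D3(BJ)/def2-SVP in the gas phase, 8.3 kcal/mol, is smaller than that of partner A, 24.8 kcal/mol. Set against these costs is an electronic interaction energy of -20.6 kcal/mol between the two distorted partners at the transition state at B3LYP-D3(BJ)/def2-SVP in the gas phase.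

How high is the barrier? The climb comes out as a 19.4 kcal/mol barrier above the separated molecules, in electronic energy at ωB97M-V/def2-TZVP//B3LYP-D3(BJ)/def2-SVP in the gas phase. Where does the step end? The step has a -34.0 kcal/mol reaction energy between the separate, relaxed molecules of the two sides, in electronic energy at ωB97M-V/def2-TZVP//B3LYP-D3(BJ)/def2-SVP in the gas phase.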